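Let us put on the board what the forecaster could see, and what it could not. It had the drawn reaction, `N[CH:8](N)[CH:6](O)[OH:7]>>O[CH:6]=[O:7].N[CH2:8]N`, the list of bonds that change, and the method to be used. It had no energy, no length and no bond order from any calculation.

We read the drawing ourselves. The reactant `N[CH:8](N)[CH:6](O)[OH:7]` has two carbons joined to each other. C6 carries two hydroxyl groups, and C8 carries two amino groups. The hydroxyl hydrogen H7 sits on O7. On the product side we have two molecules, `O[CH:6]=[O:7]` and `N[CH2:8]N`. Between the two drawings O7-H7 breaks, C6-C8 breaks, and C8-H7 forms. C6-O7 rises to a double bond. The reacting atoms O7, C6, C8 and H7 make a ring of four atoms at the transition state.

Now the reasoning from the structures alone. The forecaster reasoned that a small ring of this kind should be costly to reach. It argued that H7 would have to find a carbon with no lone pair to offer until the bond between the two carbons had given way. Fragmentations of this type should therefore be hard, in the forecaster's view. The forecaster thought that two things should ease the climb here. It expected the remaining hydroxyl group on C6 to stabilise the developing carbonyl carbon. It also expected the acid product to be a stable one, so that the two sides should lie close in energy. The forecaster judged the two amino groups on C8 to be of less help, and it thought that they would support carbanion character poorly. Weighing these, the forecaster guessed a barrier toward the bottom of its range for such fragmentations.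

For the geometry, the forecaster pictured the hydrogen shift as a proton moving from an acidic oxygen to a basic carbon. It expected the bond from oxygen to H7 to be clearly stretched. It expected the distance from C8 to H7 to be still beyond that of a normal bond from carbon to hydrogen. With the two sides close in energy and both hydrogen distances partly developed, the forecaster concluded that the transition state should be central.

The energies are electronic energies at B3LYP-D3/TZVP in the gas phase, each side as the set optimised it, each molecule on its own: the energies and the saddle point come from the RGD1 data set, which assigned the saddle point to this reaction with a trained classifier and reports no path followed from it at a DFT level. Ours are the bond orders (Wiberg, IAO basis) and the IAO charges, at B3LYP-D3(BJ)/def2-SVP on the set's geometries.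

We begin with the geometry of the four-atom ring. For the new bond to carbon, the optimised saddle point has C8-H7 at 1.44 Å at the transition state. The forecast of 1.45 Å for C8-H7 was 0.01 Å too long, which counts as a hit. On the oxygen side of the same hydrogen we find O7-H7 at 1.28 Å. For that distance, the forecast of 1.25 Å for O7-H7 was 0.03 Å too short, which counts as a hit. The carbon-carbon bond of the ring appears as C6-C8 at 2.06 Å.

Next we ask how far each bond has come in bond order. On the hydrogen's two bonds: C8-H7 has made 28% of its change in bond order, and O7-H7 has made 62% of its change in bond order. For the bond between the carbons, C6-C8 has made 58% of its change in bond order. Averaging, the three forming and breaking bonds have made 49% of their change in bond order on average. As to where the saddle point lies: the blind forecast that the transition state would be central holds: the transition state is central.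

Then the energies. The two sides differ by a 6.4 kcal/mol reaction energy. At this level, with the products taken separately, the reaction is more uphill than the forecaster's guess that the two sides would lie close in energy. For the back reaction there is a reverse barrier above the separate products that comes to 72.6 kcal/mol. In the forward direction the calculation gives a 79.1 kcal/mol barrier above the reactant. The blind forecast of 56.0 kcal/mol for the barrier was 23.1 kcal/mol too low.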